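`COC(OC)[C@@H:9]([C:7]#[CH:5])[O:2][CH:8]=[CH2:4]`

Start with the ring of six atoms that the reacting atoms form at the saddle point: C4, C5, C7, C9, O2 and C8, taken in turn around it. Every bond that changes in this step joins two neighbours in that ring. Here is the reaction as drawn, with those atoms labelled: `COC(OC)[C@@H:9]([C:7]#[CH:5])[O:2][CH:8]=[CH2:4]>>COC(OC)[CH:9]=[C:7]=[CH:5][CH2:4][CH:8]=[O:2]`. The step drawn here, read from left to right, is a propargyl Claisen-type [3,3]-sigmatropic rearrangement to an allene.

What do you have on the left? The reactant, `[CH:5]#[C:7][C@@H:9]([O:2][CH:8]=[CH2:4])C(OC)OC`, is a single open-chain molecule that holds an alkyne and a vinyl ether, joined through C9. Walk along it with me. C9 carries one hydrogen and is a stereocentre as drawn. It is bonded to O2, to C7 of the alkyne, and to a carbon that takes no part in the change. That neighbouring carbon bears two methoxy groups and one hydrogen, so a dimethyl acetal carbon sits directly on C9. O2 links C9 to C8. C8 carries one hydrogen and a double bond to C4, a methylene end with two hydrogens. On the other side of C9, C7 carries no hydrogen and has a triple bond to C5, and C5 carries one hydrogen. No other group sits on any of the six reacting atoms.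

Now, which bonds change? One bond forms and one breaks. The new bond is C4-C5, between the two ends of the chain. The bond that breaks is O2-C9, the link between the propargylic carbon and the vinyl ether oxygen. The other four bonds of the ring stay in place and change their drawn order. C8-O2 rises to a double bond. C4-C8 drops to a single bond. C9-C7 rises to a double bond. C7-C5, drawn triple on the left, is drawn double on the right.

What do you get on the right? The product, `COC([CH:9]=[C:7]=[CH:5][CH2:4][CH:8]=[O:2])OC`, is an isomer of the reactant. C8 is now an aldehyde carbon, still with its one hydrogen. C4 is a methylene group between C8 and C5. C9, C7 and C5 make up the allene, with C7 at its centre, and the dimethyl acetal carbon still sits on C9.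

Energies are electronic, at B3LYP-D3(BJ)/def2-SVP in the gas phase, counted from the minimum at the reactant end of the path; how far a bond has come means the share made of its change in Wiberg bond order between the path's two ends. The step has a barrier of 23.2 kcal/mol and a reaction energy of -25.9 kcal/mol. The saddle point in numbers: C4-C5 2.10 Å (bond order 0.39) and O2-C9 1.70 Å (bond order 0.59). 38%: so far, on the mean, the two forming and breaking bonds have come at the saddle point; over 120 steps of the class, computed alike, the median is 38%, and the middle eight tenths run from 32% to 41%: this step lies inside that span. Halved at the median of their reaction energies, -24.9 kcal/mol, these steps show a median of 37% at the saddle points of the more downhill half and of 40% in the other half: in this class the bonds have come less far at the saddle points of the more downhill steps; this step is of the more downhill half. Three classes computed alike, in the order of their median reaction energies, each with that median and with the median of how far the bonds have come at its saddle points: 273 steps of the kind a 1,3-dipolar cycloaddition of a nitrile imine to an alkene: -56.0 kcal/mol, 23%; this step's own class, 120 steps: -24.9 kcal/mol, 38%; 71 steps of the kind a 1,3-dipolar cycloaddition of nitrous oxide to an alkene: +0.9 kcal/mol, 42%. On a next step of this step's class allow for 6 points to either side of the class's median: eight of ten or more of its steps lie within that; less far the more downhill that next step is. At the more reliable ωB97M-V/def2-TZVP the median reaction energy for the 1,3-dipolar cycloaddition of nitrous oxide to an alkene would be about -5 kcal/mol in place of +0.9 kcal/mol, so over half of the steps counted for it are downhill, not uphill.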